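`N#Cc1cccc(-c2ccc[c:9]([N:7]=[N+:5]=[N-:6])[n:4]2)c1`

Bonds to make and break, for my own reference: N4-N6 forms, joining the pyridine nitrogen N4 to the terminal azide nitrogen N6. Nothing breaks as drawn. C9-N7 gains double-bond character. N5-N6 stays in place and becomes a link of the new ring.

The whole step, with labels: `N#Cc1cccc(-c2ccc[c:9]([N:7]=[N+:5]=[N-:6])[n:4]2)c1>>N#Cc1cccc(-c2ccc[c:9]3[n:7][n:5][n:6][n:4]23)c1`.

Now the reactant, `N#Cc1cccc(-c2ccc[c:9]([N:7]=[N+:5]=[N-:6])[n:4]2)c1`. It has a pyridine ring with two substituents, one on each carbon flanking the ring nitrogen N4. C9 is one of those two carbons, and it carries the azide chain. Reading outward along the chain: N7 sits on C9, then comes the central N5, then the terminal N6. As drawn, N5 has the formal plus charge and N6 the formal minus charge.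

The carbon on the other side of N4 has no label. It carries an aryl group, a benzene ring with a cyano group meta to the link between the two rings. The other three pyridine carbons carry hydrogen. The cyano group stands on the benzene ring, away from any labelled atom.

Now the product, `N#Cc1cccc(-c2ccc[c:9]3[n:7][n:5][n:6][n:4]23)c1`. It is an isomer of the reactant: no atom leaves and none comes in. It has a five-membered ring fused to a six-membered ring, and it is drawn with no formal charges. The new ring runs through C9, N7, N5, N6 and N4, all four nitrogens of the tetrazole being the former azide chain plus the pyridine nitrogen. N4 and C9 are the fusion atoms, shared by both rings. The former azide group has become part of that ring.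

The aryl group stays on its carbon, which is now bonded to the fusion atom N4. The cyano group stays where it was on the benzene ring.

40 reactions that we have computed ourselves make up a card of this reaction's class: each, as drawn, an azide-tetrazole ring closure, each with a path that joins its two ends; all of them start from a 2-azidopyridine with a group at position 6. At ωB97M-V/def2-TZVP//B3LYP-D3(BJ)/def2-SVP in the gas phase, all energies are electronic; a barrier counts from the minimum at the reactant end of the path. Eight of ten barriers of the card lie between 19.6 kcal/mol and 22.3 kcal/mol; the median is 20.2 kcal/mol. With each member left out in turn, the median of the others misses its barrier by 0.9 kcal/mol on the mean and comes within two kcal/mol for 88% of them. Made without this reaction, the estimate is 20.2 kcal/mol. The calculation gives a barrier of 20.2 kcal/mol. Against the card's middle eight tenths this barrier lies inside the span. The estimate came out exactly right, to the tenth; the card's mean error is 0.9 kcal/mol. At the saddle point, N4-N6 measures 1.89 Å to 1.98 Å in eight of ten of the card's reactions, 1.96 Å by the card's estimate and 1.96 Å in the calculation. Judged by how far the bond changes have come, the transition state is early.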